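`Cl[C:3]1=[CH:1][CH:6]=[CH:9]C1.COC(=O)[C:4](Cl)=[CH2:7]`

Swap one halogen and nothing else: the group on C4 of the alkene partner is chlorine in `[CH2:7]=[C:4](Cl)C(=O)OC` and fluorine in `[CH2:7]=[C:4](F)C(=O)OC`. Both alkenes meet the same diene, `Cl[C:3]1=[CH:1][CH:6]=[CH:9]C1`. Two bonds form, C3-C4 and C9-C7, and the products are the bridged rings `COC(=O)[C@@:4]1(Cl)[CH2:7][C@@H:9]2[CH:6]=[CH:1][C@@:3]1(Cl)C2` and `COC(=O)[C@:4]1(F)[CH2:7][C@H:9]2[CH:6]=[CH:1][C@:3]1(Cl)C2`. C1-C6 rises to a double bond, while C3-C1, C6-C9 and C4-C7 each drop to a single bond. The changed group sits right on an atom that gains a bond: C4 is one end of the new C3-C4 bond, and C3 at the other end carries a chlorine in both reactions. C7, the methylene end of the alkene and the neighbour of C4, takes up the other new bond, C9-C7.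

That leaves some plain questions. What does the swap do to the barrier? Does the bond at C4 respond, or the bond at C7? How evenly do the two bonds grow, and where does the step end?

Start with the barrier. Unless something else is named, an energy here is an electronic energy at ωB97M-V/def2-TZVP on geometries from B3LYP-D3(BJ)/def2-SVP in the gas phase, and a barrier is counted from the separated molecules. In the calculation, from the fluoro member to the chloro member the barrier in electronic energy above the separated molecules at ωB97M-V/def2-TZVP//B3LYP-D3(BJ)/def2-SVP in the gas phase goes down by 1.5 kcal/mol, from 13.4 kcal/mol to 11.9 kcal/mol.

Now the transition states. The chloro member has an exo one with a ring of six reacting atoms, and the fluoro member has an exo one with a ring of six reacting atoms; in both, the ester carbonyl group is s-cis to the reacting double bond beside it. The bond orders are of Wiberg's kind, in the IAO basis, at B3LYP-D3(BJ)/def2-SVP. Take the bond on the changed atom: C3-C4 has covered 19% of the way to its product bond order at the transition state of the chloro member, and C3-C4 has covered 24% of the way to its product bond order at the transition state of the fluoro member.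

Then C9-C7, at the methylene end. Which of the two new bonds has come further in each member? C9-C7 is further along than C3-C4 at the transition state of the chloro member, and C9-C7 is further along than C3-C4 at the transition state of the fluoro member. Across the pair, the two members are about the same in the mean share of their change in bond order that the two forming bonds have made and the share of its change in bond order that C9-C7 has made, all at the transition state.

How evenly do the two new bonds change? The synchronicity at the transition state of the fluoro member, 0.66, is larger than that at the transition state of the chloro member, 0.55. And the place of the saddle point on the path? The transition state is early in both members.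

Where the step ends is the remaining question: the reaction energy in electronic energy between the separate, relaxed molecules of the two sides at ωB97M-V/def2-TZVP//B3LYP-D3(BJ)/def2-SVP in the gas phase for the chloro member, -30.6 kcal/mol, is higher than that for the fluoro member, -32.7 kcal/mol.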